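Notes to self on the cycloaddition of `[CH2:3]=[CH:5]/[CH:9]=[CH:6]/C` with `O=C1[CH:4]=[CH:7]C(=O)C(Cl)=C1`. Reading the drawn structures: the diene carbons run C3, C5, C9, C6. C3 is a plain methylene end, C6 carries the methyl group. On the quinone, the reacting double bond is C4-C7, and each of these two carbons sits next to a carbonyl group. C7 is attached to the carbonyl carbon that also bears the chlorinated ring carbon; C4 is attached to the other carbonyl carbon, whose further neighbour is an unsubstituted ring carbon. The chlorine itself sits on the double bond that stays out of the reaction.

With labels the whole step is `C/[CH:6]=[CH:9]/[CH:5]=[CH2:3].O=C1C=C(Cl)C(=O)[CH:7]=[CH:4]1>>C[C@@H:6]1[CH:9]=[CH:5][CH2:3][C@H:4]2C(=O)C=C(Cl)C(=O)[C@@H:7]12`. C3-C4 forms and C6-C7 forms, so the methyl-bearing end of the diene ends up beside the carbonyl group nearest the chlorine. C5-C9 rises to a double bond. C3-C5 drops to a single bond, C9-C6 drops to a single bond and C4-C7 drops to a single bond. The product is `C[C@@H]1C=CC[C@H]2C(=O)C=C(Cl)C(=O)[C@@H]12`. At the saddle point the reacting atoms form a ring of six atoms, and the approach is exo.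

The saddle point and the minima on both sides were optimised at B3LYP-D3(BJ)/def2-SVP; the other levels are single points on those structures. Questions to keep open: how high is the barrier at the level of the geometries? What do the other two levels give for it? What reaction energy goes with each? By how much does each level differ from the starting one?

Convention for the energies: what follows is electronic energy at B3LYP-D3(BJ)/def2-SVP in the gas phase wherever nothing else is named, with each barrier counted from the separated molecules.

For the climb to the saddle point, the barrier in electronic energy above the separated molecules in the gas phase, always with the saddle point and the minima on both sides as optimised at B3LYP-D3(BJ)/def2-SVP, comes to 6.4 kcal/mol at B3LYP-D3(BJ)/def2-SVP, 18.3 kcal/mol at B3LYP/def2-SVP and 10.7 kcal/mol at M06-2X/6-311+G(d,p).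

Now the reaction energies, in the same order of levels. The geometry's own level yields a -41.7 kcal/mol reaction energy in electronic energy between the separate, relaxed molecules of the two sides at B3LYP-D3(BJ)/def2-SVP in the gas phase. Next comes a -30.7 kcal/mol reaction energy in electronic energy between the separate, relaxed molecules of the two sides at B3LYP/def2-SVP//B3LYP-D3(BJ)/def2-SVP in the gas phase. The third entry is a -44.6 kcal/mol reaction energy in electronic energy between the separate, relaxed molecules of the two sides at M06-2X/6-311+G(d,p)//B3LYP-D3(BJ)/def2-SVP in the gas phase.

Then the shifts in the barrier. Going from B3LYP-D3(BJ)/def2-SVP to B3LYP/def2-SVP//B3LYP-D3(BJ)/def2-SVP, in electronic energy in the gas phase, raises the barrier, counted from the separated molecules, by 11.9 kcal/mol. Going from B3LYP-D3(BJ)/def2-SVP to M06-2X/6-311+G(d,p)//B3LYP-D3(BJ)/def2-SVP, in electronic energy in the gas phase, raises the barrier, counted from the separated molecules, by 4.3 kcal/mol.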